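On the reactant side we have two molecules: `C=C1[N-:8][N@@+:4]1(C)N` and `[H][H]`. One is a three-membered ring of a carbon and two nitrogens; the carbon carries an exocyclic methylene group, one nitrogen is drawn anionic, the other cationic with a methyl and an amino group. The second molecule is dihydrogen. The product is the open chain `C=C([NH2:8])[N:4](C)N`. N8-Ha forms, N8-Hb forms, N4-N8 breaks, Ha-Hb breaks. In the calculation at the reactant end of the path the two partners lie side by side in one complex.

Atom by atom, the IAO charge, at B3LYP-D3(BJ)/def2-SVP, in e at the reactant end of the path, then at the transition state, then at the product end: N4 0.17, -0.02, -0.12; N8 -0.40, -0.38, -0.51; Ha 0.02, 0.15, 0.24; Hb -0.03, 0.03, 0.25.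

N4 is the ring nitrogen drawn with the positive formal charge, the one holding the methyl and the amino group, and on the way to the transition state N4 has become more negative by 0.19 e: the largest such shift among the named atoms. Ha is one of the two atoms of dihydrogen and ends up on the new amino group of N8; among the named atoms Ha has become more positive by 0.13 e on the way to the transition state, more than any other. In the drawing Ha is no neighbour of N4 in the ring; it lies in the other molecule and meets the N4-N8 bond at its N8 end.

Once more in the order reactant end of the path, transition state, product end, the bonds that change have these Wiberg orders (IAO basis, at B3LYP-D3(BJ)/def2-SVP): N8-Ha 0.02, 0.39, 0.91; N8-Hb 0.01, 0.29, 0.92; N4-N8 0.87, 0.36, 0.03; Ha-Hb 0.98, 0.55, 0.00.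

N4-N8 is the nitrogen-nitrogen edge of the ring, and N8-Hb joins the anionic nitrogen to the second hydrogen atom; among the bonds that form or break the one furthest along at the transition state is N4-N8, which breaks, at 61% of its change in bond order; the one least far along is N8-Hb, which forms, at 31%. A synchronicity of 1 would mean that the bonds that form or break (N8-Ha, N8-Hb, N4-N8 and Ha-Hb) have all gone through the same share of their change in bond order at the transition state; it is 0.88. N8-Hb makes up 48% of the stretching of the four forming and breaking bonds in the transition state's imaginary mode (960i cm-1): the largest share. For opening the ring at N8 with dihydrogen, we get from the computation a barrier of 29.9 kcal/mol in electronic energy above the separated molecules at ωB97M-V/def2-TZVP//B3LYP-D3(BJ)/def2-SVP in the gas phase.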